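Which bonds, by their atom labels, have to be made and broken in `COC(OC)[C@@:1]1(C)[CH2:5][C:9](=O)[O:3]1>>COC(OC)[C:1](C)=[O:3].O=[C:9]=[CH2:5]`?

The step drawn here, read from left to right, is a [2+2] cycloreversion of a beta-lactone to a ketene and a carbonyl compound.

What does the reactant hold? In `COC(OC)[C@@:1]1(C)[CH2:5][C:9](=O)[O:3]1` a ring of four atoms runs C1, C5, C9, O3 and closes back on C1. C9 is the carbonyl carbon of the lactone and carries a doubly bonded oxygen outside the ring. O3 is the ring oxygen, singly bonded to C9 on one side and to C1 on the other. C5 is a methylene group between C1 and C9.

What sits at C1? This carbon has four different neighbours: O3, C5, a methyl group and a dimethoxymethyl group, the last being one carbon with two methoxy groups and one hydrogen. C1 is the stereocentre of the molecule, and it is the only substituted ring atom besides the carbonyl carbon.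

Which bonds are lost? C1-C5 breaks. O3-C9 breaks. These two stand opposite each other in the ring, and they share no atom. Each ring atom therefore keeps one of its two ring neighbours: C5 stays on C9, and O3 stays on C1.

What becomes of the two remaining ring bonds? C5-C9 rises to a double bond. C1-O3 rises to a double bond. No atom gains a new neighbour, and no hydrogen changes its place.

What is new on the right of the arrow? The ring is gone and two molecules stand in its place. In `COC(OC)[C:1](C)=[O:3]`, C1 is a ketone carbon bearing O3, the methyl group and the dimethoxymethyl group, and it is a stereocentre no longer. In `O=[C:9]=[CH2:5]`, C9 bears two double bonds, one to C5 and one to its own oxygen.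

B3LYP-D3(BJ)/def2-SVP, gas phase, for energies, geometries and harmonic frequencies alike; in this class one molecule passes through the saddle point, and both barriers count from the reactant at its lowest located minimum.

Zero-point energy is what a molecule's vibrations keep at absolute zero; a barrier takes in its change from starting point to saddle point.

In electronic energy 53.0 kcal/mol, with zero-point energy 50.0 kcal/mol: this reaction's correction comes to -3.0 kcal/mol.

166 reactions counted for the class: a median correction of -3.0 kcal/mol, four in five between -3.5 kcal/mol and -2.6 kcal/mol.

For a further reaction of the class: its electronic barrier less 3.0 kcal/mol, margin 0.5 kcal/mol: enough in at least four of five counted reactions.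

53.0 kcal/mol less 3.0 kcal/mol leaves 50.0 kcal/mol; computed: 50.0 kcal/mol; the gap, 0.0 kcal/mol, lies inside the margin.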